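Student: How high is the barrier for this shift of the alkynyl group, and what does each level of theory give for it?

Let us begin with the drawn structures. The reactant is `CC#[C:3][C:2](C)(C)[C-:4]=[NH2+:1]`. C2 is a carbon with four carbon neighbours: two methyl groups, the alkyne carbon C3 and the carbon C4. C3 is one end of a triple bond whose other end carries a methyl group. C4 bears a formal negative charge, has C2 and N1 as its neighbours, and is drawn with a double bond to N1. N1 holds two hydrogens and a formal positive charge.

Now the product, `CC#[C:3][C:4]([NH2:1])=[C:2](C)C`. The propynyl group has left C2 and stands on C4. In terms of bonds, C2-C3 breaks and C4-C3 forms. C4-N1 drops to a single bond, which leaves a plain amino group and removes both formal charges. C4-C2 rises to a double bond, with the two methyl groups still on C2. So this is a shift of one carbon group from an atom to its neighbour.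

At the saddle point C2, C3 and C4 form a three-membered ring, and N1 stands outside that ring.

The structures tell us which bonds change. How much energy does the passage cost? And how does the answer depend on the level that is asked? Before any energy, the convention: what follows is electronic energy at B3LYP-D3(BJ)/def2-SVP in the gas phase wherever nothing else is named, with each barrier counted from the minimum at the reactant end of the path.

The geometries of the saddle point and of the minima beside it come from that level, and the two further levels are single points on them. For the passage of C3 from C2 to C4, with the saddle point and the minima on both sides kept as optimised at B3LYP-D3(BJ)/def2-SVP, the barrier in electronic energy above the minimum at the reactant end of the path in the gas phase comes to 29.2 kcal/mol at B3LYP-D3(BJ)/def2-SVP, 33.6 kcal/mol at M06-2X/def2-TZVP and 36.7 kcal/mol at ωB97M-V/def2-TZVP.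

Take the other levels one by one. For M06-2X, set against B3LYP-D3(BJ)/def2-SVP, M06-2X/def2-TZVP//B3LYP-D3(BJ)/def2-SVP raises the barrier, counted from the minimum at the reactant end of the path, by 4.4 kcal/mol, both in electronic energy in the gas phase. For ωB97M-V, set against B3LYP-D3(BJ)/def2-SVP, ωB97M-V/def2-TZVP//B3LYP-D3(BJ)/def2-SVP raises the barrier, counted from the minimum at the reactant end of the path, by 7.5 kcal/mol, both in electronic energy in the gas phase.

What does the step give back once the amino group and the new double bond are in place? The geometry's own level yields a -36.0 kcal/mol reaction energy in electronic energy between the minima at the two ends of the path at B3LYP-D3(BJ)/def2-SVP in the gas phase. The first of the single points finds a -33.2 kcal/mol reaction energy in electronic energy between the minima at the two ends of the path at M06-2X/def2-TZVP//B3LYP-D3(BJ)/def2-SVP in the gas phase. The second of them comes to a -30.9 kcal/mol reaction energy in electronic energy between the minima at the two ends of the path at ωB97M-V/def2-TZVP//B3LYP-D3(BJ)/def2-SVP in the gas phase.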